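The forecaster in this case could see the structures, the bonds that change, the level of theory, the medium and what was asked. It saw no number of the calculation. The reaction as drawn is `c1(C[C@H]([C@@](OC)([NH2+:10]CCC)[O-:7])CC(Nc2ccc([N+](=O)[O-])cc2)=O)ccccc1.[O:8]=[c:1]1cccc[nH:9]1>>c1cc(ccc1)C[C@H]([C@]([NH:10]CCC)(OC)[OH:7])CC(Nc1ccc([N+]([O-])=O)cc1)=O.c1c[c:1]([n:9]cc1)[OH:8]`.

What happens here is a proton relay through 2-pyridone that turns a zwitterionic tetrahedral adduct into the neutral form.

In the substrate, O7 carries a formal negative charge and N10 a formal positive charge, and both atoms stand on the same carbon, which also bears the methoxy group. In the pyridone, H9 sits on the ring nitrogen N9, and O8 is double-bonded to C1. Two bonds form, O7-H9 and H10-O8, and two break, N10-H10 and N9-H9.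

The forecaster reasoned that a charge-separated adduct would be poorly stabilised in the gas phase. It expected the collapse of the charges to release a great deal of energy, and it reasoned that this energy should keep the barrier down. The forecaster assumed a tight reactant arrangement with both protons pre-organised. Loss of zero-point energy in the two stretching modes should reduce the barrier further. The forecaster concluded with one value for the barrier.

For the lengths, the forecaster judged the neutralisation of O7 to be the driving force. The forecaster expected H9 to move toward O7 first, leaving the pyridone with developing anionic character. That charge should then pull H10 from N10 onto O8. The forecaster expected N9-H9 to be considerably stretched at the transition state. The forecaster reasoned that N10-H10 should be only moderately lengthened, since the ammonium proton would come later.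

The source of the structures and energies is OrbMol v2, which is a neural network potential. What comes next keeps to the measure is gas-phase free energy (298 K and 1 atm, Grimme's treatment of low modes), from the path's first minimum; at the start of the path the molecules form a single complex.

For this step the calculation shows a 1.7 kcal/mol barrier, and the blind guess of 2.0 kcal/mol for the barrier came out 0.3 kcal/mol too high. The balance of the step is a reaction energy of -2.4 kcal/mol from the first minimum to the last, where the products remain together as one complex. At this level, and between these two minima, the step releases less energy than the forecaster expected. Just one starting conformer and arrangement of the partners was followed.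

Now the two new bonds to hydrogen. The product has O7-H9 measuring 1.00 Å at the product end of the path and H10-O8 at 1.00 Å at the product end of the path. At the saddle point, H10-O8 at the saddle point, 1.33 Å, is longer than O7-H9, 1.20 Å. Beside these lengths stand bond orders, and GFN2-xTB supplied the bond orders, of Wiberg's kind. The two new bonds show a bond order of 0.46 for O7-H9 at the transition state and a bond order of 0.32 for H10-O8. The two bonds that break show a bond order of 0.57 for N10-H10 and a bond order of 0.42 for N9-H9. Within the pyridone, the same picture has a bond order of 1.34 for O8-C1.

The lengths of the two breaking bonds come next. On the substrate, the reactant has N10-H10 at 1.05 Å at the start of the path. The saddle point has an N10-H10 length of 1.18 Å at the transition state; the guess of 1.12 Å for N10-H10 came out 0.06 Å too short. On the pyridone, the reactant has N9-H9 at 1.05 Å at the path's reactant end. The optimised saddle point shows N9-H9 at 1.29 Å in the transition structure. The guess of 1.30 Å for N9-H9 proved 0.01 Å too long. The potential imitates ωB97M-V with def2-TZVPD. A correction fitted to DFT on like steps lowered the energy of the saddle point by three tenths of a kcal/mol.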